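Consider the rearrangement `C[CH:6]([N:2](N)[OH:7])[CH:5](C)C>>C[CH:6]([OH:7])[N:2](N)[CH:5](C)C`, in which one molecule, `CC(C)C(C)N(N)O`, gives one molecule, `CC(C)N(N)C(C)O`. How high is the barrier of this step, and what is its reaction energy? Energies are given in electronic energy at B3LYP-D3/TZVP in the gas phase, unless something else is named, and a barrier is counted from the reactant as the data set optimised it on its own. The RGD1 data set reports no path followed from this saddle point at a DFT level; it assigned the saddle point to this reaction with a trained classifier; the energies, at B3LYP-D3/TZVP, are the set's own, and the bond orders and charges are ours, at B3LYP-D3(BJ)/def2-SVP on the set's geometries. The data set lists this step in the opposite direction: the side told here as the reactant is the one that it lists as the product, and the barrier told here is counted from the data set's own energies of the saddle point and of that side.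

The solution begins with the drawn structures. In the reactant, C6 carries a methyl group, the nitrogen N2 and the isopropyl carbon C5. N2 in turn carries an amino group and the hydroxyl oxygen O7. In the product, C6 keeps its methyl group and its bond to N2, but it now holds O7, while C5 with its two methyl groups sits on N2. The bond between C6 and N2 is drawn alike on both sides and is no part of the change. Two groups on neighbouring atoms have thus changed places. The bookkeeping is as follows: C6-C5 breaks, N2-O7 breaks, C5-N2 forms and C6-O7 forms. The four reacting atoms, C5, C6, O7 and N2, make up a ring of four at the transition state.

Several questions are open at this point. How stretched are the four contacts at the saddle point? Which of the two breaking bonds has given up the greater share of its bond order there, and how do the forming bonds stand against them? Where does charge gather? And how high does such a double exchange come out?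

On geometry, the calculation gives lengths of 2.00 Å for C6-C5 and 2.47 Å for N2-O7 and 2.26 Å for C5-N2 and 2.10 Å for C6-O7 at the transition state.

A word on definitions comes next: the charges are IAO charges and the bond orders are of Wiberg's kind, in the IAO basis, at B3LYP-D3(BJ)/def2-SVP on the data set's geometries. For the two breaking bonds, the bond order of N2-O7 at the transition state, 0.18, is smaller than that of C6-C5, 0.43. As shares of each bond's own change, N2-O7 stands at 86% of its change in bond order at the transition state, whereas C6-C5 stands at 55% of its change in bond order. For the two forming bonds, the bond order of C5-N2 at the transition state, 0.22, and that of C6-O7, 0.26, are about the same; C5-N2 stands at 22% of its change in bond order at the transition state, and C6-O7 stands at 25% of its change in bond order. Setting breaking against forming, at the transition state, C5-N2 is less advanced than C6-C5, and at the transition state, C6-O7 is less advanced than C6-C5. Averaged over the ring, the four forming and breaking bonds have made 47% of their change in bond order on average at the transition state, and by this measure this is a central transition state.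

What does the hydroxyl group look like when it is held by bond orders of this size on either side? The calculation finds a charge of -0.87 e on O7 at the transition state, beside a charge of 0.10 e on C6 and a charge of -0.06 e on N2. The migrating carbon shows a charge of -0.06 e on C5. These figures describe one picture only, the saddle point; they say nothing on what happens between the pictures.

Now the energies. For the forward step the calculation gives a 69.1 kcal/mol barrier in electronic energy at B3LYP-D3/TZVP in the gas phase (above the reactant as the data set optimised it on its own). Between the two sides it gives a -25.9 kcal/mol reaction energy in electronic energy at B3LYP-D3/TZVP in the gas phase (between the molecules of the two sides, each as the data set optimised it on its own). The back reaction, from the product, has a reverse barrier in electronic energy at B3LYP-D3/TZVP in the gas phase (above the product as the data set optimised it on its own) that comes to 94.9 kcal/mol.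

In short: a barrier of 69.1 kcal/mol in electronic energy at B3LYP-D3/TZVP in the gas phase (above the reactant as the data set optimised it on its own); a reaction energy of -25.9 kcal/mol in electronic energy at B3LYP-D3/TZVP in the gas phase (between the molecules of the two sides, each as the data set optimised it on its own).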